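`C/[CH:3]=[N+:5](/C)[O-:4].N#C[C:7]#[C:8]C#N`

What happens to the barrier of this nitrone cycloaddition when the methyl group on C3 is replaced by a cyano group?

Let us begin with what the drawings show. The methyl member runs `C/[CH:3]=[N+:5](/C)[O-:4].N#C[C:7]#[C:8]C#N>>C[C@H:3]1[N:5](C)[O:4][C:8](C#N)=[C:7]1C#N` and the cyano member runs `C/[N+:5]([O-:4])=[CH:3]/C#N.N#C[C:7]#[C:8]C#N>>C[N:5]1[O:4][C:8](C#N)=[C:7](C#N)[C@H:3]1C#N`. In both nitrones, N5 carries a methyl group and O4, and C3 carries a hydrogen and the group that varies. The alkyne is the same in both members, with a cyano group on C7 and another on C8. C3 and O4 are the two ends of the nitrone unit, joined through N5. C7 joins C3 and C8 joins O4, closing a ring of five atoms. C3-N5 drops to a single bond, and C7-C8 drops from a triple to a double bond. The one change therefore sits directly on C3, an atom that gains a bond.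

Now for a forecast made from the structures alone. The forecaster reasoned that the two cyano groups would make the alkyne very electron-poor. It reasoned that the reaction would then be controlled by how readily the nitrone would give electron density to the alkyne. The forecaster expected a methyl group on C3 to raise the filled orbital of the nitrone and to narrow the gap to the empty orbital of the alkyne. The forecaster expected a cyano group on C3 to do the opposite and to leave two electron-poor partners with a poorer orbital match. The forecaster thought that surrendering part of the cyano group's conjugation with the carbon-nitrogen double bond would add to the cost. The forecaster concluded that the methyl member would have the lower barrier by a clear margin.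

Energies now: the level is ωB97M-V/def2-TZVP//B3LYP-D3(BJ)/def2-SVP in the gas phase and the energies are given in electronic energy, unless something else is named; a barrier is counted from the separated molecules. The blind forecast that the methyl member would have the lower barrier holds: the barrier in electronic energy above the separated molecules at ωB97M-V/def2-TZVP//B3LYP-D3(BJ)/def2-SVP in the gas phase for the cyano member, 10.7 kcal/mol, is higher than that for the methyl member, 4.3 kcal/mol. Now the margin. The blind forecast of 4.0 kcal/mol for the gap by which the methyl member would lie below the other, both barriers taken in electronic energy above the separated molecules at ωB97M-V/def2-TZVP//B3LYP-D3(BJ)/def2-SVP in the gas phase, came out 2.4 kcal/mol too small. With the cyano group in place of the methyl group on C3, the barrier in electronic energy above the separated molecules at ωB97M-V/def2-TZVP//B3LYP-D3(BJ)/def2-SVP in the gas phase of the cyano member lies 6.4 kcal/mol above that of the methyl member.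

What, then, do the two transition states look like? Start with C3-C7, the new bond at the atom that carries the varied group, and then take O4-C8, the other new bond. A word on terms: the bond orders are of Wiberg's kind, in the IAO basis, at B3LYP-D3(BJ)/def2-SVP. The two members are about the same in the C3-C7 distance, the O4-C8 distance, the mean share of their change in bond order that the two forming bonds have made and the synchronicity, all at the transition state. For the place of the saddle point on the path, the transition state is early in both members.

And where does the step end, with the ring closed and both new bonds made? The reaction energy in electronic energy between the separate, relaxed molecules of the two sides at ωB97M-V/def2-TZVP//B3LYP-D3(BJ)/def2-SVP in the gas phase for the methyl member, -52.7 kcal/mol, is lower than that for the cyano member, -47.4 kcal/mol. Now a second pair of barriers: the barrier in electronic energy above the separated molecules at B3LYP-D3(BJ)/def2-SVP in the gas phase for the methyl member, 1.3 kcal/mol, is lower than that for the cyano member, 8.7 kcal/mol.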